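Read the groups at the reacting atoms of this step with me: `C[C:9]([CH3:6])=[CH:5][N-:10][N+:3]#[C:2]c1ccco1>>C[C:9](=[CH2:6])/[CH:5]=[N:10]\[N:3]=[CH:2]\c1ccco1`. What sits on C2? A furan ring, attached through the ring carbon next to oxygen. And where do you find H6? On C6, one of two methyl carbons on C9. The step drawn here, read from left to right, is a [1,6] shift of hydrogen from a methyl group, cis to the dipole on the far carbon of the vinyl group, to the nitrile carbon of an N-vinyl nitrile imine, giving an azine. This shift is one of two rival steps of this nitrile imine, and this calculation does not show it to beat the other, ring closure to a 4H-pyrazole. What do you have on the left? One molecule, neutral overall, with formal charges on two neighbouring nitrogens: minus on N10, plus on N3. N3 is triply bonded to C2, and N10 holds the vinyl carbon C5. On the right stands one molecule again, an isomer of the first: the azine, an open chain with no formal charges and its two nitrogens between C5 and C2. Count along the chain from C6 through C9, C5, N10 and N3: C2 is the sixth atom. Which bonds are new, and which are gone? H6-C2 forms, and C2 now carries a hydrogen beside its furan ring. H6-C6 breaks, and C6 remains with two hydrogens as a methylene end. What becomes of the chain between them? C6-C9 rises to a double bond, C9-C5 drops to a single bond, and C5-N10 rises to a double bond. N3-C2 drops from a triple to a double bond. For both reaction energies the reactant side's energy is taken off the product side's: a difference between the reactant and the product, each at its lowest located minimum; geometries, harmonic frequencies and energies are all computed at B3LYP-D3(BJ)/def2-SVP in the gas phase; in this class one molecule becomes another; the free energies refer to 298.15 K and to ideal gases at 1 atm each; by the entropy term is meant minus the temperature times the step's change of entropy: plus where entropy falls, minus where it rises. For this step the calculation gives a reaction energy of -18.7 kcal/mol in electronic energy and of -17.9 kcal/mol in free energy: its correction is +0.8 kcal/mol. The entropy term alone comes to +0.5 kcal/mol: as many molecules leave as entered, and what changes is mostly vibration; zero-point energy and thermal enthalpy account for the other +0.3 kcal/mol of the correction. Over all 17,607 computed steps in which one molecule becomes another, whatever their class, none larger than 26 non-hydrogen atoms, the median of the corrections is +0.1 kcal/mol and four in five fall between -1.6 kcal/mol and +3.1 kcal/mol; where no class is known, the rule by the count of molecules adds nothing to the electronic reaction energy; keep a margin of 3.0 kcal/mol. +1.4 kcal/mol is the median correction of 99 counted steps of this one class; four in five of them lie from +0.6 kcal/mol to +2.5 kcal/mol; this step lies inside that range. The reaction energy in free energy of a further step of this class is estimated as its electronic reaction energy plus 1.4 kcal/mol, the margin being 1.1 kcal/mol, the greatest distance from the median inside that range; at least four in five of the counted steps lie within it; the margins told here describe the correction's spread, not the reaction energy's accuracy; a class whose margin is over half of its median (1.1 kcal/mol on 1.4 kcal/mol) settles the correction's sign in four cases of five and leaves its size between +0.6 kcal/mol and +2.5 kcal/mol: the sign carries over, the amount does not. On this step the rule by the count of molecules adds nothing: -18.7 kcal/mol against -17.9 kcal/mol computed, 0.8 kcal/mol apart, inside the count's margin of 3.0 kcal/mol. The class's rule on this step: -18.7 kcal/mol plus 1.4 kcal/mol gives -17.3 kcal/mol, which lies 0.6 kcal/mol from the computed -17.9 kcal/mol, inside the class's margin of 1.1 kcal/mol; here the class's rule comes nearer.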